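Groups at the reacting atoms in the reaction as drawn, `C[O:2]/[C:7](C)=[C:4](/O)[C:1]#N>>C[O:2][C:1]#N.C[C:7]#[C:4]O`: C7 carries a methyl group and the methoxy oxygen O2, C4 carries a hydroxyl group and the cyano carbon C1, and a double bond joins C7 to C4. A carbon-oxygen bond forms, a carbon-carbon bond breaks, a carbon-oxygen bond breaks and a carbon-carbon double bond becomes a triple bond: this pattern the step shares with the other members of its class, steps that start from one molecule, all from a public data set, all recomputed at one level. Of a structure only the changing bonds, and which of them have an atom in common, decide on membership; 10 non-hydrogen atoms is the largest member's size. The starting molecule is an open chain, an alkene with no hydrogen on either alkene carbon. C4 is an enol carbon and C7 an enol ether carbon. As drawn, the methoxy group on C7 and the cyano group on C4 stand on the same side of the double bond. The methoxy oxygen parts from C7: C7-O2 breaks. The cyano carbon parts from C4: C4-C1 breaks. O2-C1 forms, a new bond from the methoxy oxygen to the cyano carbon. C7-C4 rises to a triple bond. At the saddle point, O2, C1, C4 and C7 form a ring of four atoms. New in the products: `C[O:2][C:1]#N` has O2 bearing the cyano carbon C1 beside its methyl group, and `C[C:7]#[C:4]O` has the triple bond between C7, now bearing its methyl group alone, and C4, now bearing its hydroxyl group alone. The two barriers told here count from the minimum at the reactant end of the path; in this class one molecule passes through the saddle point; all at B3LYP-D3(BJ)/def2-SVP in the gas phase, the geometries and harmonic frequencies too. The energy that vibrations keep at absolute zero, the zero-point energy, differs between starting point and saddle point: that difference is added to the electronic barrier. This step's barrier goes from 81.1 kcal/mol in electronic energy to 78.9 kcal/mol with zero-point energy: by -2.2 kcal/mol. 78 steps of the class are counted: their median correction is -3.4 kcal/mol, and four of five run from -4.2 kcal/mol to -2.4 kcal/mol; this step's correction lies over that range. The rule to carry over: electronic barrier less 3.4 kcal/mol gives the barrier with zero-point energy, within 1.0 kcal/mol for at least four in five counted steps. The rule's answer for this step is 77.7 kcal/mol, the calculated barrier 78.9 kcal/mol; they part by 1.2 kcal/mol: outside the margin.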